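As drawn, a methyl group and a trifluoromethyl group each sit on a reacting carbon of a ketene, and that carbon also carries one hydrogen: `C[CH:5]=[C:6]=O.O=[C:7]=[CH:3]C(F)(F)F>>C[C@H:5]1[C:6](=O)[C@H:3](C(F)(F)F)[C:7]1=O`. The step drawn here, read from left to right, is a [2+2] cycloaddition of two ketenes to a cyclobutane-1,3-dione.

One molecule, `C[CH:5]=[C:6]=O`, has C5 bearing the methyl group and its hydrogen; C5 is double-bonded to C6, and C6 is double-bonded to an oxygen. The other, `O=[C:7]=[CH:3]C(F)(F)F`, has C3 bearing the trifluoromethyl group and its hydrogen; C3 is double-bonded to C7, and C7 is double-bonded to an oxygen. C6 and C7 are thus the middle carbons of the two ketenes: each has two neighbours, one carbon and one oxygen. C5 and C3 are the substituted ends, with three neighbours each. The labels pair the atoms crosswise, each substituted end with the carbonyl carbon of the other molecule. C5-C7 forms between the methyl-bearing carbon and the carbonyl carbon of the fluorinated ketene, and C6-C3 forms between the carbonyl carbon of the methyl-bearing ketene and the carbon that holds the trifluoromethyl group. Two new carbon-carbon bonds therefore link the molecules. C5-C6 drops to a single bond, and C3-C7 drops to a single bond. Both carbon-oxygen double bonds stand as they were. The new feature of `C[C@H:5]1[C:6](=O)[C@H:3](C(F)(F)F)[C:7]1=O` is a four-membered carbon ring, running C5, C6, C3, C7 and back to C5, with a ketone at C6 and at C7; C5 now bears the methyl group and one hydrogen, C3 the trifluoromethyl group and one hydrogen, and the drawing assigns a configuration at each of these two carbons.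

In this class two molecules meet at the saddle point; level, geometries and harmonic frequencies: B3LYP-D3(BJ)/def2-SVP, gas phase; both barriers count from the separated molecules. The energy that vibrations keep at absolute zero, the zero-point energy, differs between starting point and saddle point: that difference is added. The barrier goes from 12.6 kcal/mol in electronic energy to 14.4 kcal/mol with zero-point energy: by +1.8 kcal/mol. 99 reactions of the class are counted: their median correction is +1.2 kcal/mol, and four of five run from +0.7 kcal/mol to +1.7 kcal/mol. For a further reaction of the class: its electronic barrier plus 1.2 kcal/mol, margin 0.5 kcal/mol: enough in at least four of five counted reactions. Here: 12.6 kcal/mol plus 1.2 kcal/mol makes 13.8 kcal/mol, against 14.4 kcal/mol computed: 0.6 kcal/mol apart, outside the margin.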